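`CC(=O)/[CH:4]=[N+:6](/C)[O-:7].C/[CH:2]=[CH:5]/CO>>CC(=O)[C@H:4]1[N:6](C)[O:7][C@@H:2](C)[C@@H:5]1CO`

`CC(=O)/[CH:4]=[N+:6](/C)[O-:7].CO/[CH:5]=[CH:2]/C>>CO[C@H:5]1[C@H:4](C(C)=O)[N:6](C)[O:7][C@@H:2]1C`

As drawn, from left to right, either reaction is a 1,3-dipolar cycloaddition of a nitrone to an alkene.

In both reactions the nitrone is the same molecule: C4 is doubly bonded to N6, N6 carries a methyl group and O7, with a formal positive charge on N6 and a formal negative charge on O7, and C4 carries an acetyl group and one hydrogen. Each alkene partner has the double bond C2-C5, drawn trans, with a methyl group on C2. The same two bonds form in the hydroxymethyl member and in the methoxy member: C4-C5 joins the carbon end of the nitrone to C5, and O7-C2 joins its oxygen end to C2. C4-N6 drops to a single bond, C5-C2 drops to a single bond, and no bond breaks. The one group that is changed sits on C5, directly on an atom of the new bond C4-C5: the hydroxymethyl member carries a hydroxymethyl group there, attached through its carbon, and the methoxy member carries a methoxy group, attached through its oxygen. Each product is an isoxazolidine, a neutral ring of five atoms, O7, N6, C4, C5 and C2, with the acetyl group on C4, methyl groups on N6 and C2, and the changed group on C5.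

At 1.0 kcal/mol or less a gap counts as too close to call; a barrier means, for both members, the height above the separated molecules; all barriers here are electronic energies from one level, B3LYP-D3(BJ)/def2-SVP; each structure is the one optimised in the gas phase, with the solvent model added by a single-point calculation.

In the gas phase the calculation gives 6.6 kcal/mol for the hydroxymethyl member and 10.4 kcal/mol for the methoxy member: the hydroxymethyl member has the lower barrier, by 3.8 kcal/mol.

In a conductor-like polarizable continuum model of acetonitrile the barrier is 10.8 kcal/mol for the hydroxymethyl member and 13.6 kcal/mol for the methoxy member: the hydroxymethyl member has the lower barrier, by 2.8 kcal/mol.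

Between the gas phase and the conductor-like model of acetonitrile the two barriers move by +4.2 kcal/mol (the hydroxymethyl member) and +3.2 kcal/mol (the methoxy member); with its sign, as the methoxy member's barrier less the hydroxymethyl member's, the gap reads +3.8 kcal/mol and then +2.8 kcal/mol: a move of 1.0 kcal/mol.

Across 348 counted pairs of 443 reactions in this class, a gap moves by 0.5 kcal/mol in the median where a barrier moves by 3.1 kcal/mol (sizes alone), and by 1.0 kcal/mol or less in eight pairs of ten; where the gap is called in the gas phase, in 252 pairs, the order holds in the conductor-like model of acetonitrile in 222, turns in 2 and is too close to call in 28; this pair is one of those counted.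

If a further pair of this class is in question, take the gap in the gas phase as the estimate of the gap in the conductor-like model of acetonitrile, usually to within 1.0 kcal/mol; a barrier by itself moves by 3.1 kcal/mol in the median, at least twice as far as a gap (0.5 kcal/mol); how true the continuum model is lies outside these numbers.

The gap of this pair moves by 1.0 kcal/mol, which lies within the 1.0 kcal/mol that covers eight cases of ten; the hydroxymethyl member has the lower barrier in the gas phase and in the conductor-like model of acetonitrile alike: the order holds.

How often such an estimate holds was counted on some computed cases of the class; for further cases it may hold less often.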